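Which groups sit on the reacting atoms? You can read them straight off the drawing: `CC[C@@:8]1(C=O)[CH2:5][C:6](=O)[O:1]1>>CC[C:8](C=O)=[CH2:5].O=[C:6]=[O:1]`. The step drawn here, read from left to right, is a loss of carbon dioxide from a beta-lactone ([2+2] cycloreversion to an alkene). Start at C8, the stereocentre of `CC[C@@:8]1(C=O)[CH2:5][C:6](=O)[O:1]1`: it carries an ethyl group and a formyl group. Its neighbour C5 is a methylene carbon, and C5 is bonded to the carbonyl carbon C6. O1 links C6 to C8, and these four atoms make up a four-membered ring. What breaks? C5-C6 breaks and C8-O1 breaks. And what do you get? C5-C8 rises to a double bond, which gives `[CH2:5]=[C:8](C=O)CC`, an aldehyde with its formyl group on the alkene carbon C8 and with C5 as the methylene end. O1-C6 rises to a double bond, and C6 leaves with both oxygens as `O=C=O`. Each barrier stands above the reactant at its lowest located minimum; barriers are told in electronic energy, at B3LYP-D3(BJ)/def2-SVP; the structures are the gas-phase ones throughout, and a solvent model is laid on them in single-point calculations. This step has a barrier of 35.3 kcal/mol in the gas phase and one of 34.1 kcal/mol in a conductor-like polarizable continuum model of toluene; the shift with the change of medium is -1.2 kcal/mol. Taking the 172 counted steps of the class together, this change of medium moves the barrier by -2.1 kcal/mol in the median; -3.5 kcal/mol to -0.3 kcal/mol covers eight of ten steps; this step belongs to those counted and lies within that span. Where a further step of this class comes in, to get the barrier in the conductor-like model of toluene, take 2.1 kcal/mol off the one in the gas phase; the margin that goes with the estimate is 1.8 kcal/mol, the farthest that the span runs from its median; such a margin leaves the continuum model's own error aside; more than half of the median shift is margin here (1.8 kcal/mol of 2.1 kcal/mol): the direction carries to a further step, the size much less so. Carried out on this step, the rule gives 35.3 kcal/mol less 2.1 kcal/mol, that is 33.2 kcal/mol; the barrier computed in the conductor-like model of toluene is 34.1 kcal/mol, so that 0.9 kcal/mol lies between the two, inside the margin; with nothing taken off the gap would be 1.2 kcal/mol.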